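How far have the bonds come at the saddle point of this step, and where does that put it among steps of its kind?

Good question, and the place to begin is with the groups that sit on the reacting atoms, which can be read straight off the drawing: `CCOC(=O)[C:9](COC/[CH:8]=[CH:2]/[CH:3]=[CH2:5])=[CH2:1]>>CCOC(=O)[C@:9]12COC[C@@H:8]1[CH:2]=[CH:3][CH2:5][CH2:1]2`. As drawn, from left to right, this step is an intramolecular Diels-Alder reaction.

Take the reactant atom by atom. C9 is doubly bonded to C1, and it carries two groups: the ethyl ester group and a methylene joined to the ether oxygen. C1 is a methylene end, carrying hydrogens and no other group. Walk along the chain from C9: a methylene, the ether oxygen, a second methylene, and then C8. So a tether of three atoms links C9 to C8, and both ends of the tether are reacting atoms. C8 carries that tether and one hydrogen. C8 is doubly bonded to C2, C2 is singly bonded to C3, and C3 is doubly bonded to C5. C2 and C3 each carry one hydrogen, and C5 is another methylene end. The diene therefore runs from C8 to C5, and its partner is the double bond between C9 and C1, in the same molecule.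

Now the bonds. Two bonds form. C5-C1 is a new bond, joining the two methylene ends. C8-C9 is a new bond, joining the two carbons that hold the tether. C1-C9 drops to a single bond. C2-C8 drops to a single bond, and so does C5-C3. C3-C2 rises to a double bond.

That gives the product, `CCOC(=O)[C@@:9]12[CH2:1][CH2:5][CH:3]=[CH:2][C@H:8]1COC2`. Its carbocycle has six members: C9, C8, C2, C3, C5 and C1, with the one remaining ring double bond between C2 and C3. The tether has become a further ring of five members, which holds the ether oxygen and shares the C8-C9 bond with the carbocycle. The ethyl ester group stays on C9, which now has four carbon neighbours and no hydrogen, and C8 keeps its one hydrogen.

Counted from the minimum at the reactant end of the path, the energies are electronic, at B3LYP-D3(BJ)/def2-SVP in the gas phase; how far a bond has come is measured by the share made of its change in Wiberg bond order from end to end of the path. The barrier comes to 16.8 kcal/mol, the reaction energy to -31.0 kcal/mol. The saddle point has C5-C1 at 2.23 Å (bond order 0.38) and C8-C9 at 2.30 Å (bond order 0.25). There the two forming bonds have come 32% of their way on the mean; in its class, 166 steps computed alike, the median is 35% and eight of ten lie between 33% and 38%: this step lies at the lower edge of that span, within a point of its end. Of these steps the half with a reaction energy of -36.3 kcal/mol or under has its saddle points at a median of 34%, the other half at 37%: in this class the bonds have come less far at the saddle points of the more downhill steps; this step is of the less downhill half. Beside two other classes computed alike, from the most downhill on, each with its median reaction energy and the median of how far the bonds have come at its saddle points: this step's own class, 166 steps: -36.3 kcal/mol, 35%; 43 steps of the kind a 4 pi electrocyclic ring closure of a pentadienyl cation: -19.5 kcal/mol, 29%; 210 steps of the kind a Diels-Alder reaction of an azine with an alkene: -7.0 kcal/mol, 42%. Within 3 points of the median of this step's class: there lie eight of ten or more of its steps, and so much a next step of the class has to allow for; less far the more downhill that next step is. At the more reliable ωB97M-V/def2-TZVP the median reaction energy for the Diels-Alder reaction of an azine with an alkene would be about -13 kcal/mol in place of -7.0 kcal/mol.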